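Question: what does the step `C[C:7](=[O:4])/[CH:5]=[C:8](/c1ccc(C(F)(F)F)cc1)[CH3:6]>>C/[C:7]([OH:4])=[CH:5]/[C:8](c1ccc(C(F)(F)F)cc1)=[CH2:6]` make and break, and what correction does its reaction energy take? Answer: a phenyl ring carrying a para trifluoromethyl group stands on C8, next to the methyl carbon C6 that carries H6, and a second methyl group stands on C7, next to the carbonyl oxygen O4. The left side is the enone `C[C:7](=[O:4])/[CH:5]=[C:8](\[CH3:6])c1ccc(C(F)(F)F)cc1` and the right side is the dienol `[CH2:6]=[C:8](/[CH:5]=[C:7](/C)[OH:4])c1ccc(C(F)(F)F)cc1`, one molecule on each side. The step drawn here, read from left to right, is a [1,5] sigmatropic shift of hydrogen from a methyl group, cis to the carbonyl group, to the oxygen of an enone or enal, giving a dienol. Counted along the chain C6, C8, C5, C7, O4, the two ends are atoms one and five, and H6 is bonded to one end on the left and to the other end on the right. On the product side the O4-H6 bond is new, which gives a hydroxyl group on C7. The C6-H6 bond is gone, and C6 has become a methylene end with two hydrogens: C6-C8 rises to a double bond. Along the rest of the chain, C8-C5 drops to a single bond, C5-C7 rises to a double bond, and C7-O4 drops to a single bond. The carbonyl group of the enone is gone, and the new double bond C5-C7 is drawn with O4 cis to C8. In this class one molecule becomes another; both reaction energies are taken between the reactant and the product, each at its lowest located minimum, the reactant side's energy being taken off the product side's; everything here is at B3LYP-D3(BJ)/def2-SVP in the gas phase, the geometries and harmonic frequencies too; 298.15 K, every species an ideal gas at 1 atm. For this step the calculation gives a reaction energy of 9.8 kcal/mol in electronic energy and of 12.1 kcal/mol in free energy: its correction is +2.3 kcal/mol. The correction splits into +0.2 kcal/mol from zero-point energy and thermal enthalpy and +2.1 kcal/mol from the entropy term. For the 14,077 computed steps of whatever class in which one molecule becomes another, the largest with 26 non-hydrogen atoms, 0.0 kcal/mol is the median correction, and from -1.7 kcal/mol to +2.8 kcal/mol lie four in five; so a step of no known class is estimated by its electronic reaction energy unchanged, with 2.8 kcal/mol as the margin. Among 153 counted steps of this class the median correction is +1.3 kcal/mol; +0.9 kcal/mol to +1.9 kcal/mol holds four in five; this step's own correction lies over that range. The reaction energy in free energy of a further step of this class is estimated by its electronic reaction energy plus 1.3 kcal/mol, the margin being 0.6 kcal/mol, that range's farthest reach from its median; neither margin says how accurate a reaction energy is at this level: each measures the spread of the correction. On this step the coarser rule adds nothing: 9.8 kcal/mol against 12.1 kcal/mol computed, 2.3 kcal/mol apart, inside the coarser rule's margin of 2.8 kcal/mol. With the class known, 9.8 kcal/mol plus 1.3 kcal/mol comes to 11.1 kcal/mol, which leaves 1.0 kcal/mol to the computed 12.1 kcal/mol, outside the class's margin of 0.6 kcal/mol; of the two the class's rule lands nearer.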